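The reaction as drawn, `O=[c:5]1[o:7][c:9](-c2ccc(-c3ccccc3F)cc2)[n:2][s:6]1>>O=[C:5]=[O:7].Fc1ccccc1-c1ccc([C:9]#[N+:2][S-:6])cc1`, places an aryl group on C9 and an exocyclic carbonyl oxygen on C5. As drawn, from left to right, this step is a loss of carbon dioxide from a 1,3,4-oxathiazol-2-one to a nitrile sulfide.

The reactant is a neutral five-membered ring of C5, O7, C9, N2 and S6, read in that order around the ring. C5 is the carbonyl carbon, bonded to O7 and S6 within the ring and to the exocyclic oxygen outside it. C9 is bonded to O7 and N2 within the ring, and outside it to a benzene ring. That benzene ring is linked at its para position to a second benzene ring, which bears a fluorine atom ortho to the link between the two. This biaryl unit stands on C9 in the reactant and in the product, and none of its own bonds is among those that change. N2 carries no substituent outside the ring, and S6 is bonded to N2 and C5.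

Two ring bonds break: C9-O7 breaks, and S6-C5 breaks. The ring divides into two fragments, one of C5, O7 and the exocyclic oxygen, the other of C9, N2 and S6 with the biaryl unit. The fragment with C5 is carbon dioxide, in which C5-O7 is drawn as a double bond and C5 bears two doubly bonded oxygen atoms. The other fragment is the nitrile sulfide: C9-N2 is drawn as a triple bond, N2 carries a formal positive charge, and S6, now terminal, carries a formal negative charge.

Counted from the reactant at its lowest located minimum: electronic energies, gas phase, geometries from B3LYP-D3(BJ)/def2-SVP throughout. This step's barrier is 40.4 kcal/mol at M06-2X/def2-TZVP and 41.5 kcal/mol at ωB97M-V/def2-TZVP: it moves by +1.1 kcal/mol. Of its class 170 steps are computed alike: for them that move has a median of +1.1 kcal/mol, and eight of ten lie between +0.7 kcal/mol and +1.2 kcal/mol: this step lies inside that span. Add the class's median to a barrier at M06-2X/def2-TZVP: in eight of ten or more of these steps the sum lay within 0.4 kcal/mol of the barrier at ωB97M-V/def2-TZVP; on a next step of the class allow for as much. For this step too the sum came within the allowance: 41.5 kcal/mol, 0.0 kcal/mol from its barrier at ωB97M-V/def2-TZVP; with nothing added the two barriers lie 1.1 kcal/mol apart; this step is itself among the 170 steps counted.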